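`[CH:8]#[N+:2][NH-:5].C/[CH:3]=[CH:1]/CC#N`

Student: How do these two molecules become one ring, and what does the path between them look like?

Tutor: Two bonds have to be made, C8-C1 and N5-C3, and the step is drawn as `[CH:8]#[N+:2][NH-:5].C/[CH:3]=[CH:1]/CC#N>>C[C@H:3]1[NH:5][N:2]=[CH:8][C@@H:1]1CC#N`. As drawn, from left to right, this step is a 1,3-dipolar cycloaddition of a nitrile imine to an alkene. Let us read the drawing slowly. On the left, C8 is the terminal carbon of a three-atom chain, N2 is its central nitrogen with a formal plus charge, and N5 is the nitrogen that carries the hydrogen and a formal minus charge. In the alkene, C3 bears the methyl group and C1 bears the methylene group with the cyano group on it. As for what is given up, C1-C3 drops to a single bond, and C8-N2 is drawn triple on the left and double on the right. N2 and N5 are joined by a single bond on both sides as drawn. The cyano group keeps its drawn bonds throughout. The product holds a five-membered ring of three carbons and two nitrogens, and it carries no formal charge. Going round that ring, we meet C3, N5, N2, C8 and C1, and both C1 and C3 carry a stereo mark in the drawing.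

Now we can walk along the path from the reactant end, under one convention: the level is B3LYP-D3(BJ)/def2-SVP in the gas phase, the energies are given in electronic energy and a barrier is counted from the complex of the two partners, unless something else is named. For the bonds, by bond order is meant the Wiberg bond order in the IAO basis. Take the pairs of atoms that must join, C8 with C1 and N5 with C3. In the calculation, 1% of the way along the stretch of the path in which the bonds change, the electronic energy at B3LYP-D3(BJ)/def2-SVP in the gas phase lies 5.9 kcal/mol above the complex of the two partners; C8-C1 measures 2.71 Å (bond order 0.05), N5-C3 measures 2.66 Å (0.05).

Where does the transition state lie? 34% of the stretch of the path in which the bonds change lies before the transition state. And how high is it? The calculation gives a 12.2 kcal/mol barrier in electronic energy above the complex of the two partners at B3LYP-D3(BJ)/def2-SVP in the gas phase. Beside it stands a 13.9 kcal/mol barrier in electronic energy above the complex of the two partners at ωB97M-V/def2-TZVP//B3LYP-D3(BJ)/def2-SVP in the gas phase. How far have the bond changes come at that saddle point? Judged by how far the bond changes have come at the transition state, 27% on average (under 40% early, over 60% late), the transition state is early; the per cent of the stretch says where it lies on the way, which is another measure. The path has a single stage.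

Now look again at the pairs C8 with C1 and N5 with C3. In the calculation, 97% of the way along the stretch of the path in which the bonds change, the electronic energy at B3LYP-D3(BJ)/def2-SVP in the gas phase lies 41.6 kcal/mol below the complex of the two partners; C8-C1 measures 1.57 Å (bond order 0.96), N5-C3 measures 1.70 Å (0.88). At 97% of that stretch the path is not yet at its end: the energy there lies 12.5 kcal/mol above the minimum at the product end of the path. For the step as drawn, the calculation finds a reaction energy of -54.1 kcal/mol in electronic energy between the minima at the two ends of the path at B3LYP-D3(BJ)/def2-SVP in the gas phase.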